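Start with what sits on the reacting atoms in `N#Cc1cccc([N:8]=[N+:3]=[N-:6])c1.C1CC1[C:2]#[CH:9]>>N#Cc1cccc(-[n:8]2[n:3][n:6][c:2](C3CC3)[cH:9]2)c1`. N8 carries the benzene ring, and that ring has a cyano group meta to the azide. N6 is the terminal nitrogen, with N3 between it and N8. C2 carries the cyclopropyl group, and C9, the alkyne end, carries a hydrogen. Two bonds form, N8-C9 and N6-C2, and the product holds a five-membered ring. The step drawn here, read from left to right, is a 1,3-dipolar cycloaddition of an azide to an alkyne.

Before trusting any barrier, a sceptic asks where its structures came from. The saddle point and the minima on both sides were optimised at B3LYP-D3(BJ)/def2-SVP, and every other level here is a single point on those geometries. Two questions stand open. What does each level give for this step? How far does each barrier stand from the one at the geometry's own level?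

The setting, unless another is named: electronic energy, B3LYP-D3(BJ)/def2-SVP, the gas phase, with a barrier measured from the separated molecules. What is the number to start from? The calculation gives a barrier of 14.3 kcal/mol at B3LYP-D3(BJ)/def2-SVP in the gas phase, in electronic energy, above the separated molecules. What happens on the same structures with another basis set? That level yields a barrier of 17.6 kcal/mol at B3LYP-D3(BJ)/def2-TZVP//B3LYP-D3(BJ)/def2-SVP in the gas phase, in electronic energy, above the separated molecules. And with a different functional, taken on each of two basis sets? The first of this pair brings a barrier of 18.5 kcal/mol at M06-2X/6-31G(d)//B3LYP-D3(BJ)/def2-SVP in the gas phase, in electronic energy, above the separated molecules. Its partner level comes to a barrier of 22.9 kcal/mol at M06-2X/def2-TZVP//B3LYP-D3(BJ)/def2-SVP in the gas phase, in electronic energy, above the separated molecules. Two further levels remain to be checked. One arrives at a barrier of 20.0 kcal/mol at ωB97M-V/def2-TZVP//B3LYP-D3(BJ)/def2-SVP in the gas phase, in electronic energy, above the separated molecules. The other stands at a barrier of 21.9 kcal/mol at ωB97X-D/def2-TZVP//B3LYP-D3(BJ)/def2-SVP in the gas phase, in electronic energy, above the separated molecules.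

What of the step as a whole, from the separate molecules to the product? The sequence opens with a reaction energy of -71.9 kcal/mol at B3LYP-D3(BJ)/def2-SVP in the gas phase, in electronic energy, between the separate, relaxed molecules of the two sides. Next comes a reaction energy of -64.1 kcal/mol at B3LYP-D3(BJ)/def2-TZVP//B3LYP-D3(BJ)/def2-SVP in the gas phase, in electronic energy, between the separate, relaxed molecules of the two sides. The following pair of levels brings a reaction energy of -77.0 kcal/mol at M06-2X/6-31G(d)//B3LYP-D3(BJ)/def2-SVP in the gas phase, in electronic energy, between the separate, relaxed molecules of the two sides. Its partner level yields a reaction energy of -68.6 kcal/mol at M06-2X/def2-TZVP//B3LYP-D3(BJ)/def2-SVP in the gas phase, in electronic energy, between the separate, relaxed molecules of the two sides. The remaining two levels supply a reaction energy of -72.1 kcal/mol at ωB97M-V/def2-TZVP//B3LYP-D3(BJ)/def2-SVP in the gas phase, in electronic energy, between the separate, relaxed molecules of the two sides. The final entry is a reaction energy of -70.9 kcal/mol at ωB97X-D/def2-TZVP//B3LYP-D3(BJ)/def2-SVP in the gas phase, in electronic energy, between the separate, relaxed molecules of the two sides.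

What separates each level from the geometry's own, barrier by barrier? Taking the levels in the same order, in electronic energy in the gas phase, the change from B3LYP-D3(BJ)/def2-SVP to B3LYP-D3(BJ)/def2-TZVP//B3LYP-D3(BJ)/def2-SVP raises the barrier, counted from the separated molecules, by 3.3 kcal/mol. For the next level, in electronic energy in the gas phase, the change from B3LYP-D3(BJ)/def2-SVP to M06-2X/6-31G(d)//B3LYP-D3(BJ)/def2-SVP raises the barrier, counted from the separated molecules, by 4.2 kcal/mol. On its partner basis set, in electronic energy in the gas phase, the change from B3LYP-D3(BJ)/def2-SVP to M06-2X/def2-TZVP//B3LYP-D3(BJ)/def2-SVP raises the barrier, counted from the separated molecules, by 8.6 kcal/mol. Then, in electronic energy in the gas phase, the change from B3LYP-D3(BJ)/def2-SVP to ωB97M-V/def2-TZVP//B3LYP-D3(BJ)/def2-SVP raises the barrier, counted from the separated molecules, by 5.7 kcal/mol. And for the final level, in electronic energy in the gas phase, the change from B3LYP-D3(BJ)/def2-SVP to ωB97X-D/def2-TZVP//B3LYP-D3(BJ)/def2-SVP raises the barrier, counted from the separated molecules, by 7.6 kcal/mol.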